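`CCO[C:6]1=[C:9](F)[C:10](=[O:3])[C:1](=[O:2])[O:5]1`

How high is the barrier of this step, and how far does that number differ from level to level on the same set of geometries?

The reactant as drawn has a five-membered ring. In that ring, C6 bears an ethoxy group and a fluorine sits on its double-bonded neighbour C9. C10 carries the carbonyl oxygen O3, C1 carries the carbonyl oxygen O2, and the ring oxygen O5 links C1 to C6. The step as drawn is `CCO[C:6]1=[C:9](F)[C:10](=[O:3])[C:1](=[O:2])[O:5]1>>CCO[C:6]([C:9](F)=[C:10]=[O:3])=[O:5].[C-:1]#[O+:2]`. C1 is bonded to O5 and to C10 in the ring, and both of these bonds break: O5-C1 and C1-C10. C1 leaves with O2 as carbon monoxide. In the remaining chain, O5-C6 rises to a double bond, C10-C9 rises to a double bond, and C9-C6 drops to a single bond, while in the carbon monoxide C1-O2 rises to a triple bond. As drawn, from left to right, this step is a loss of carbon monoxide from a furan-2,3-dione to an alpha-oxoketene.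

The saddle point and the minima on both sides were optimised at B3LYP-D3(BJ)/def2-SVP, and the other two levels are single points on those geometries. How high is the saddle point at each level, and what does each level give for the two sides of the step?

Here energies are given in electronic energy at B3LYP-D3(BJ)/def2-SVP in the gas phase and a barrier is counted from the reactant at its lowest located minimum, unless something else is named. The calculation gives a barrier that comes to 21.7 kcal/mol above the reactant at its lowest located minimum, in electronic energy at B3LYP-D3(BJ)/def2-SVP in the gas phase. A change of basis set brings a barrier that comes to 17.9 kcal/mol above the reactant at its lowest located minimum, in electronic energy at B3LYP-D3(BJ)/def2-TZVP//B3LYP-D3(BJ)/def2-SVP in the gas phase. The third level, with another functional and another basis set, yields a barrier that comes to 21.3 kcal/mol above the reactant at its lowest located minimum, in electronic energy at ωB97X-D/6-311+G(d,p)//B3LYP-D3(BJ)/def2-SVP in the gas phase.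

Now the two sides of the step, each molecule taken apart from the others. The geometry's own level has a 15.9 kcal/mol reaction energy between the separate, relaxed molecules of the two sides, in electronic energy at B3LYP-D3(BJ)/def2-SVP in the gas phase. The single point with the changed basis set has a 9.8 kcal/mol reaction energy between the separate, relaxed molecules of the two sides, in electronic energy at B3LYP-D3(BJ)/def2-TZVP//B3LYP-D3(BJ)/def2-SVP in the gas phase. The third level has a 9.9 kcal/mol reaction energy between the separate, relaxed molecules of the two sides, in electronic energy at ωB97X-D/6-311+G(d,p)//B3LYP-D3(BJ)/def2-SVP in the gas phase.

How far does each single point lie from the barrier at the geometry's own level? Taking the levels in the same order, in electronic energy in the gas phase, the change from B3LYP-D3(BJ)/def2-SVP to B3LYP-D3(BJ)/def2-TZVP//B3LYP-D3(BJ)/def2-SVP lowers the barrier, counted from the reactant at its lowest located minimum, by 3.8 kcal/mol. For the third level, in electronic energy in the gas phase, the change from B3LYP-D3(BJ)/def2-SVP to ωB97X-D/6-311+G(d,p)//B3LYP-D3(BJ)/def2-SVP moves the barrier, counted from the reactant at its lowest located minimum, by 0.4 kcal/mol: the two values count as about the same.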